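Question: what barrier and what transition state belong to the step `CC(C)(C)[C@@H:7]1[CH2:8][C@H:9]2[CH:3]=[CH:10][C@@H:5]1[CH:4]=[CH:6]2>>CC(C)(C)[CH:7]=[CH2:8].[cH:9]1[cH:3][cH:10][cH:5][cH:4][cH:6]1`?

The forecaster could see the structures, the bonds that change, the level and the medium of the calculation, and it could see none of the calculation's numbers. The step drawn here, read from left to right, is a retro-Diels-Alder loss of an alkene from a bicyclooctadiene to an arene.

The drawing shows two bridgehead carbons, C5 and C9, joined by three two-carbon bridges. One bridge is C3 and C10, drawn with a double bond. The second is C4 and C6, also drawn with a double bond. The third is C7 and C8, drawn saturated. C7 carries the tert-butyl group and is bonded to C5, while C8 is a methylene end bonded to C9. The bonds C9-C8 and C5-C7 break. The two products are the alkene `[CH2:8]=[CH:7]C(C)(C)C`, which holds C7 and C8, and `c1ccccc1`, whose ring holds the other six carbons.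

The forecaster reasoned that both sigma bonds would have to stretch past their equilibrium lengths before the new ring could pay back the cost. It expected a barrier somewhat below that of the unsubstituted parent. The tert-butyl group on C7 would break the symmetry of the cleavage. That group should stabilize developing radical or partial charge character at C7. C5-C7 should then be the longer bond at the transition state, and C9-C8 should be the shorter one. The forecaster reasoned that the gain from the ring would arrive late along the coordinate, and it concluded that the transition state would be early, before the midpoint.

Now the energies. What follows is free energy (harmonic, 1 M) at ωB97M-V/def2-TZVP on geometries from B3LYP-D3(BJ)/def2-SVP in the gas phase wherever nothing else is named, with each barrier counted from the minimum at the reactant end of the path. For the step as drawn, the calculation gives a barrier in free energy (harmonic, 1 M) above the minimum at the reactant end of the path at ωB97M-V/def2-TZVP//B3LYP-D3(BJ)/def2-SVP in the gas phase that comes to 33.2 kcal/mol. The blind forecast of 36.0 kcal/mol for the barrier in free energy (harmonic, 1 M) above the minimum at the reactant end of the path at ωB97M-V/def2-TZVP//B3LYP-D3(BJ)/def2-SVP in the gas phase lies 2.8 kcal/mol over the calculated value. The path closes with a reaction energy of -16.2 kcal/mol in free energy (harmonic, 1 M) between the minima at the two ends of the path at ωB97M-V/def2-TZVP//B3LYP-D3(BJ)/def2-SVP in the gas phase. The path has a single stage.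

The next question is how the two breaking bonds stretch. The optimised structures have C9-C8 measuring 1.57 Å at the reactant end of the path and C9-C8 measuring 2.05 Å at the transition state. The forecast of 2.12 Å for C9-C8 is 0.07 Å longer than the calculated value and counts as a hit. For the bond to the substituted carbon, the path has C5-C7 measuring 1.59 Å at the reactant end of the path and C5-C7 measuring 2.17 Å at the transition state. The forecast of 2.40 Å for C5-C7 is 0.23 Å longer than the calculated value. Side by side, C5-C7 at the transition state, 2.17 Å, is longer than C9-C8, 2.05 Å.

Next come the bond orders, and charges are IAO charges and bond orders are Wiberg bond orders in the IAO basis, at B3LYP-D3(BJ)/def2-SVP. The two breaking bonds stand at a C9-C8 bond order of 0.51 at the transition state and a C5-C7 bond order of 0.46. The ring bonds at C9 show a C9-C3 bond order of 1.18 and a C9-C6 bond order of 1.20. Those at C5 show a C10-C5 bond order of 1.20 and a C5-C4 bond order of 1.21. The two ring bonds drawn double show a C3-C10 bond order of 1.69 and a C4-C6 bond order of 1.66. The leaving fragment has a C7-C8 bond order of 1.38.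

Where along the path does that place the transition state? C9-C8 has covered 46% of the way to its product bond order, and C5-C7 has covered 51% of the way to its product bond order. The two breaking bonds have made 49% of their change in bond order on average, and the step shows a synchronicity of 0.95 at the transition state. The blind forecast that the transition state would be early does not hold: the saddle point is central.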